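Start with the ring in which the bonds change, and start from the reaction as drawn: `FC(F)(F)[C:5]#[N+:6][O-:2].COC(=O)[C:7](CO)=[CH2:4]>>COC(=O)[C@@:7]1(CO)[O:2][N:6]=[C:5](C(F)(F)F)[CH2:4]1`. At the transition state the reacting atoms form a ring of five, running C5, N6, O2, C7, C4 and back to C5.

Three of those atoms come from `[O-:2][N+:6]#[C:5]C(F)(F)F`. There a trifluoromethyl group stands on C5, C5 is triple-bonded to N6, and N6 carries O2, with a formal plus on N6 and a formal minus on O2. The other two atoms come from `[CH2:4]=[C:7](CO)C(=O)OC`. That partner has a carbon-carbon double bond with a bare methylene end, C4, and a second end, C7, that carries the ester group and a hydroxymethyl group. The oxygen of the hydroxymethyl group keeps its hydrogen and appears unchanged in the product.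

Which ends join? The product answers that as drawn: C5 is bonded to the methylene end C4, and O2 is bonded to C7. C7 carries four different groups in the product and is drawn with one configuration.

Now go through the bond changes. C5-C4 forms and O2-C7 forms in the same step. C4-C7 drops to a single bond. C5-N6 drops to a double bond. O2-N6 is drawn as a single bond on both sides of the arrow. The formal charges on N6 and O2 are gone from the product.

What comes out is a five-membered ring of three carbons, one nitrogen and one oxygen, with the carbon-nitrogen double bond inside it. The product contains every atom of both partners, so there is no by-product to draw.

How high is the barrier to that ring of five?

No structure was relaxed in a solvent: each number there rests on single points at the gas-phase geometries and is set against the gas phase; energies are electronic, at B3LYP-D3(BJ)/def2-SVP, the barrier counted from the complex of the two partners; 0.5 kcal/mol or less counts as about the same. For this step the calculation gives a barrier of 11.7 kcal/mol in the gas phase. The ester group and the hydroxymethyl group stay on C7 from start to end of the step. Acetonitrile lowers the barrier by 0.2 kcal/mol in the conductor-like model and lowers it by 0.3 kcal/mol in SMD: both count as about the same as in the gas phase. Toluene lowers the barrier by 0.1 kcal/mol in the conductor-like model and raises it by 0.2 kcal/mol in SMD: both count as about the same as in the gas phase. Between the two solvents in the conductor-like model the barrier differs by 0.1 kcal/mol, which counts as about the same. The trifluoromethyl group likewise stays on C5 from start to end. The charges are IAO charges. The labelled atoms are C5, N6, O2, C7 and C4: at them C5-C4 and O2-C7 form, C5-N6 drops to a double bond and C4-C7 drops to a single bond. The labelled atoms bear 0.17 e less charge, whatever its sign, at the transition state than at the reactant end of the path. In every 100 steps computed alike whose labelled atoms bear over 0.10 e less charge, signs aside, at the transition state, acetonitrile in the conductor-like model lowers the barrier in 30, raises it in 35 and leaves it about the same in 35: this step belongs to the 35 with about the same barrier; in SMD acetonitrile leaves this step's barrier about the same.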